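Two carbons joined through one nitrogen carry the groups of this step, drawn as `[H]/N=[C:3](/C(N)=O)[NH:7][C:4](O)=[O:9]>>[H]/N=[C:3](/C(N)=O)[O:9]/[C:4](O)=[N:7]/[H]`.

The class of this step gathers steps that start from one molecule, drawn from two public data sets and recomputed at one level, in each of which, as here, a carbon-oxygen bond forms, a carbon-nitrogen bond breaks, a carbon-nitrogen single bond becomes a double bond and a carbon-oxygen double bond becomes a single bond.

Membership goes by the changing bonds and by which of them share an atom, not by what else the molecule bears; the largest member has 10 non-hydrogen atoms.

What stands at the reacting atoms in the reactant? C3 bears a doubly bonded imine nitrogen with its hydrogen, a carboxamide group and N7. N7 carries one hydrogen and links C3 to C4. C4 belongs to a carbamic acid group: it bears a hydroxyl group, and O9 is its carbonyl oxygen.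

Which bonds change? C3-O9 forms, a new bond from the imine carbon to the carbonyl oxygen. N7-C3 breaks in the same step. N7-C4 rises to a double bond, and C4-O9 drops to a single bond.

Which atoms take part at the saddle point? There C3, N7, C4 and O9 form a ring of four atoms.

What is new in the product? O9 now bridges C3 and C4. C3 bears O9 in the place of N7, and C4 bears N7 as a doubly bonded nitrogen with its one hydrogen.

Measured from the minimum at the reactant end of the path, the two barriers share one level, B3LYP-D3(BJ)/def2-SVP in the gas phase, which also gave geometries and harmonic frequencies; in this class one molecule passes through the saddle point.

The energy that vibrations keep at absolute zero, the zero-point energy, differs between starting point and saddle point: that difference is added to the electronic barrier.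

-2.6 kcal/mol: that is the correction of this step, whose barrier is 66.0 kcal/mol in electronic energy and 63.4 kcal/mol with zero-point energy.

-2.5 kcal/mol is the median correction over 111 of the class's steps, and -2.8 kcal/mol to -1.6 kcal/mol holds four in five of them; the step told here lies inside that range.

Taking 2.5 kcal/mol off the electronic barrier of each of these steps gave the one with zero-point energy to within 0.9 kcal/mol in at least four cases in five: the margin to keep.

For this step the median correction gives 63.5 kcal/mol, the computed barrier 63.4 kcal/mol: a gap of 0.1 kcal/mol, inside the margin.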